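The ring where the bonds change stands at the saddle point of `O=C[C:1]([CH:6]=[CH2:8])=[CH2:2].c1csc([CH:7]=[O:4])c1>>O=C[C:1]1=[CH:6][CH2:8][C@@H:7](c2cccs2)[O:4][CH2:2]1`: the reacting atoms C2, C1, C6, C8, C7 and O4 form a ring of six atoms, exo in shape.

The step drawn here, read from left to right, is a hetero-Diels-Alder reaction of a diene with a heterodienophile.

The diene is `[CH2:8]=[CH:6][C:1](=[CH2:2])C=O`: C2 and C8 are its two methylene ends, C1 and C6 its inner carbons, and C1 bears a formyl group, while C6 bears a hydrogen. The heterodienophile is `[O:4]=[CH:7]c1cccs1`: its aldehyde group holds C7 and O4, and C7 bears a hydrogen and a thiophene ring, joined at the ring carbon next to sulfur. Two bonds form: C8-C7 and C2-O4. C7-O4 drops to a single bond. In the diene, C1-C2 and C8-C6 drop to single bonds, and C6-C1 rises to a double bond. New in `O=C[C:1]1=[CH:6][CH2:8][C@@H:7](c2cccs2)[O:4][CH2:2]1` is a six-membered ring with O4 as its one oxygen, and the ring double bond carries the formyl group on C1. C2 and C8 are now methylene groups, and C7 is a stereocentre bearing a hydrogen, the thiophene ring, O4 and C8.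

Measured from the separated molecules, the two barriers share one level, B3LYP-D3(BJ)/def2-SVP in the gas phase, which also gave geometries and harmonic frequencies; in this class two molecules meet at the saddle point. The zero-point energy is the vibrational energy left at absolute zero; the saddle point's share less the starting point's is added to the electronic barrier. This step has an electronic barrier of 18.4 kcal/mol; with zero-point energy it stands at 19.9 kcal/mol: a correction of +1.5 kcal/mol. In the 630 steps counted for this class the median correction is +2.0 kcal/mol, four in five from +1.4 kcal/mol to +2.5 kcal/mol; this step's correction lies inside that range. With 2.0 kcal/mol added, the electronic barrier met the barrier with zero-point energy within 0.6 kcal/mol in at least four of five counted steps; the same serves for a further step of the class. Here: 18.4 kcal/mol plus 2.0 kcal/mol makes 20.4 kcal/mol, against 19.9 kcal/mol computed: 0.5 kcal/mol apart, inside the margin.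

How often such an estimate holds was counted on some computed cases of the class; for further cases it may hold less often.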